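A: Here is the step as drawn: `[C@@H](CCC(N1CCC(CC1)C(=O)OC)=O)(N)[CH:9]=[CH2:6].C1C([C:4]#[N+:8][O-:5])CCCC1>>C1CC(C(=O)OC)CCN1C(CC[C@H](N)[C@H:9]1[O:5][N:8]=[C:4](C2CCCCC2)[CH2:6]1)=O`.

B: What kind of step is that?

A: This is a cycloaddition of a nitrile oxide to a terminal alkene.

B: Which atoms matter?

A: C6 is the terminal methylene carbon of the substrate. C9 is the alkene carbon joined to the carbon that carries the amino group. C4 is the nitrile oxide carbon, and it bears the cyclohexyl group. C6-C4 forms and C9-O5 forms. C6-C9 drops to a single bond, and C4-N8 moves from a triple bond to a double bond.

B: What did the forecaster make of these structures?

A: The forecaster was shown the drawings, the changing bonds, the method and what was asked, but no number. The forecaster pictured one transition state with the new bonds forming at uneven rates. It reasoned that the nitrile oxide carbon must bend away from linearity and that its overlap with the alkene terminus would drive the early part of the reaction. The oxygen end should stay looser, and the substituent on C9 should add some drag there. The forecaster expected an early transition state with C9-O5 noticeably longer than C6-C4.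

B: And its reasoning on the barrier?

A: The forecaster judged the alkene unactivated. It thought the amine beside the alkene should matter little. It reasoned that the partners would bind each other through dispersion and through contacts with the polar groups of the substrate. It expected part of that binding to be lost at the tightly oriented transition state, which would add to the barrier.

B: Then to the calculation. How high is the barrier?

A: Coordinates and energies come from the neural network potential OrbMol v2. The potential was built to copy ωB97M-V with def2-TZVPD. Energies and geometries both include a correction from a small network trained on similar steps at the potential's target DFT level. Barriers count from the partners' complex, in gas-phase electronic energy. The calculation arrives at an activation barrier of 21.6 kcal/mol. The blind guess of 16.0 kcal/mol for the barrier was 5.6 kcal/mol too low. One conformer and arrangement of the partners was followed, and a lower one may exist.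

B: And the energy of the whole step?

A: The two sides differ by a -38.6 kcal/mol reaction energy from start to end of the path.

B: What do the bonds look like at the transition state?

A: The charges and the Wiberg bond orders are those of GFN2-xTB. The computed structure shows C6-C4 with a bond order of 0.29 at the transition state and C9-O5 with a bond order of 0.20. Beside them stand C6-C9 with a bond order of 1.67, C4-N8 with a bond order of 2.10 and N8-O5 with a bond order of 1.36.

B: Has charge moved between the partners?

A: The substrate has given up electron density at the transition state, and the cyclohexyl nitrile oxide has taken up electron density at the saddle point.

B: Now the distances. What about the new carbon-carbon bond?

A: The product has C6-C4 of length 1.51 Å at the end of the path, and the saddle point has C6-C4 of length 2.14 Å at the saddle point. The guess of 2.24 Å for C6-C4 was 0.10 Å too long.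

B: And the carbon-oxygen bond?

A: The product has a C9-O5 length of 1.44 Å at the product end of the path, and the saddle point has C9-O5 of length 2.27 Å at the saddle point. The forecast of 2.40 Å for C9-O5 lay 0.13 Å too long.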